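Take the groups on and next to the reacting atoms in this reaction as drawn, `C[C@@H]1[C@@H](C)[C@H:3]2[CH:4]=[N:8][C@:1]1(C)[N:7]=[N:9]2>>C[C@@H]1[C@@H](C)[CH:3]=[CH:4][N:8]=[C:1]1C.[N:9]#[N:7]`. C1 carries a methyl group and C3 a hydrogen, and C4 also carries a hydrogen. N7, N8 and N9 carry no substituent at all. Next to C1 and next to C3 you find two ring carbons, joined to each other, and each of these bears a methyl group and a hydrogen.

What links C1 and C3? Three bridges of two atoms each: N7 and N9 joined by a double bond, N8 and C4 joined by a double bond, and the two methyl-bearing carbons joined by a single bond. Count around any two bridges and you get a ring of six atoms, so the reactant holds three such rings, with C1 and C3 as the shared bridgeheads.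

Now read the right-hand side. What has gone? The bridge of N7 and N9 has left the frame and stands alone as a nitrogen molecule. What remains? One ring of six atoms, five carbons and N8, in which the drawing puts a double bond between C3 and C4 and another between N8 and C1. So the double bond of the reactant's carbon-nitrogen bridge has moved, and the two methyl-bearing ring carbons keep their bonds as drawn. Two bonds break here, and no new bond appears between atoms that were apart.

How high is the pass between the bridged reactant and these two products?

No structure was relaxed in a solvent: each number there rests on single points at the gas-phase geometries and is set against the gas phase; energies are electronic, at B3LYP-D3(BJ)/def2-SVP, the barrier counted from the minimum at the reactant end of the path; 0.5 kcal/mol or less counts as about the same. The calculation finds a barrier of 7.2 kcal/mol in the gas phase for this loss of the nitrogen molecule. For acetonitrile, the conductor-like model raises the barrier by 1.8 kcal/mol; SMD raises it by 2.2 kcal/mol. For toluene, the conductor-like model raises the barrier by 1.0 kcal/mol; SMD raises it by 1.0 kcal/mol. Acetonitrile leaves the barrier 0.8 kcal/mol above where toluene leaves it, both in the conductor-like model. By charge is meant the IAO charge. The labelled atoms are C1, C3, C4, N7, N8 and N9 as drawn: C1-N7 and N9-C3 break, C1-N8 and C3-C4 rise to double bonds, C4-N8 drops to a single bond, and N7-N9 rises to a triple bond. The labelled atoms bear about as much charge, whatever its sign, at the transition state as at the reactant end of the path. In every 100 steps computed alike whose labelled atoms bear about as much charge, signs aside, at the transition state, acetonitrile in the conductor-like model lowers the barrier in 51, raises it in 16 and leaves it about the same in 33: this step belongs to the 16 with the higher barrier; in SMD acetonitrile raises this step's barrier.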